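We have two bonds to deal with in `c1(-c2c(N)cccc2)cc2c([nH]nc2-c2ccc(cc2)OC)[n:2]c1.C[CH2:1][Br:3]>>c1c(-c2n[nH]c3c2cc(c[n+:2]3[CH2:1]C)-c2ccccc2N)ccc(OC)c1.[Br-:3]`: N2-C1 and C1-Br3. N2-C1 forms, and C1-Br3 breaks. The change drawn is an SN2 attack on an alkyl halide by a pyridine-type nitrogen. In the drawing, N2 is a ring nitrogen of the substrate, and C1 is the methylene carbon of the bromoethane, the carbon that carries Br3. Two neutral molecules stand on the left; on the right we have a cation, with the formal positive charge on N2, and a bromide ion.

Now, what do we mean when we say "the barrier" of this step? There is one saddle point, and we can ask several things of it. How high is it in electronic energy? What becomes of that figure in free energy? And where do we put the zero?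

We need a convention: values are gas-phase electronic energy, measured from the separated molecules, unless said otherwise. A neural network potential named OrbMol v2 yielded coordinates and energies. For the saddle point of this step the calculation finds a barrier that comes to 31.1 kcal/mol in electronic energy above the separate molecules. The path was followed from one initial conformer.

Now we turn from the bare electronic energy to free energy, where the soft vibrations need care. In the treatment after Grimme, the entropy of each vibration lies between that of a harmonic oscillator and that of a free rotor, and the softer the vibration, the closer it comes to the rotor, while zero-point energy and enthalpy stay harmonic. Free energy (low modes after Grimme, at 298 K and 1 atm) instead of electronic energy lifts the barrier from the isolated molecules by 13.1 kcal/mol. On the board we now have a barrier that comes to 44.2 kcal/mol in free energy above the separate molecules.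

From where do we count, with two partners? They can stand as separated molecules, or as the bound pair that they form on the reactant side. From the complex of the two partners the electronic barrier is 2.8 kcal/mol higher than from the separated molecules. We write down a barrier that comes to 33.9 kcal/mol in electronic energy above the complex of both partners. Beside it goes a barrier that comes to 36.1 kcal/mol in free energy above the partners' complex. The potential was built to copy ωB97M-V/def2-TZVPD.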